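Notes to self, epoxide hydrogen shift. Start at the reactant end, where every bond is still as drawn. The reactant is `C#C[C@@H:6]1[O:1][CH2:8]1`: a three-membered ring of C6, O1 and C8, with an ethynyl group and H6 both on C6, and C8 as the methylene corner. The product is `C#C[C-:6]=[O+:1][CH3:8]`: no ring any more, O1 sitting between C6 and C8, a formal negative charge on C6 and a formal positive charge on O1, and C8 now a methyl group.

Reading the two drawings against each other gives the list of changes. C6-H6 breaks. C8-H6 forms. C6-C8 breaks, so the ring opens at its carbon-carbon edge and O1 keeps both of its neighbours. C6-O1 rises to a double bond. H6 travels from one ring carbon to the other, so H6, C6 and C8 are the atoms to keep in view.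

Questions to carry along the path. Where does the transition state lie? Do the three bonds around H6 change in one go or in separate phases? How high is the climb, and how much of that energy is given back by the end of the stretch?

Conventions, said once. For energies, what follows is electronic energy at B3LYP-D3(BJ)/def2-SVP in the gas phase wherever nothing else is named, with each barrier counted from the minimum at the reactant end of the path. For the bonds, the bond orders are of Wiberg's kind, in the IAO basis.

Near the start of the stretch the thing to check is how close H6 stands to C8 and what the ring edge looks like: 5% into the stretch of the path in which the bonds change, the electronic energy at B3LYP-D3(BJ)/def2-SVP in the gas phase stands at 35.9 kcal/mol above the minimum at the reactant end of the path; C8-H6 is 1.96 Å long (bond order 0.01), C6-H6 is 1.10 Å long (0.89), C6-C8 is 1.73 Å long (0.83).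

Next, the manner of the change. In the calculation, along the path the bonds change in one stage. The midpoints of the individual bonds can be set side by side: C6-H6 reaches half of its change at 47% of the stretch of the path in which the bonds change, C6-C8 reaches half of its change at 48% of that stretch, and C8-H6 reaches half of its change at 50% of that stretch.

Now the top. On locating it, the transition state lies at 53% of that stretch. Worth looking at there is how H6 is shared between its two carbons: 53% into the stretch of the path in which the bonds change, the electronic energy at B3LYP-D3(BJ)/def2-SVP in the gas phase stands at 75.1 kcal/mol above the minimum at the reactant end of the path; C8-H6 is 1.24 Å long (bond order 0.55), C6-H6 is 1.44 Å long (0.34), C6-C8 is 1.84 Å long (0.43). As a verdict on position, judged by how far the bond changes have come, the transition state is central.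

For the height of the step, the path's own level yields a barrier of 75.1 kcal/mol in electronic energy above the minimum at the reactant end of the path at B3LYP-D3(BJ)/def2-SVP in the gas phase. A single point on the same geometry comes out as a barrier of 75.0 kcal/mol in electronic energy above the minimum at the reactant end of the path at ωB97M-V/def2-TZVP//B3LYP-D3(BJ)/def2-SVP in the gas phase.

What remains is the far end of the stretch, where the points to check are whether H6 belongs to the new methyl group, how wide the gap between C6 and C8 has become, and where the energy stands: 100% into the stretch of the path in which the bonds change, the electronic energy at B3LYP-D3(BJ)/def2-SVP in the gas phase stands at 65.5 kcal/mol above the minimum at the reactant end of the path; C8-H6 is 1.10 Å long (bond order 0.91), C6-H6 is 2.03 Å long (0.03), C6-C8 is 2.08 Å long (0.12).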